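`C[C@]1(CC#N)[NH:4][CH2:5]1`

You have one bond to make and one to break, N4-H5 and C5-H5, in this step: `C[C@]1(CC#N)[NH:4][CH2:5]1>>C[C@]1(CC#N)[NH2+:4][CH-:5]1`. The bonds that change in this step: a hydrogen-nitrogen bond forms and a carbon-hydrogen bond breaks; the members of its class, steps that start from one molecule, drawn from two public data sets and recomputed here, share this pattern. In the steps of one class the same bonds change and the same ones share an atom; the members have at most 9 non-hydrogen atoms. What do you have at the start? A three-membered ring built from N4, C5 and one unlabelled carbon. That unlabelled carbon is a stereocentre and carries a methyl group and a cyanomethyl group, a methylene linked to a cyano group. N4 is a ring nitrogen with one hydrogen of its own, bonded to C5 and to the substituted carbon. C5 is a ring methylene: it bears H5 and one further hydrogen, and no substituent. Does either reacting atom carry a formal charge as drawn? Neither does. Where does H5 have to go? N4 and C5 are neighbours in the ring, and H5 passes from the carbon to the nitrogen next to it. What is new in the product, `C[C@@]1(CC#N)[CH-:5][NH2+:4]1`? N4 now bears two hydrogens and a formal positive charge, and C5 bears a single hydrogen and a formal negative charge, in one molecule that is neutral overall. Barriers from the minimum at the reactant end of the path, in electronic energy, in the gas phase, on geometries optimised at B3LYP-D3(BJ)/def2-SVP. This step's barrier reads 69.4 kcal/mol at M06-2X/def2-TZVP and 67.0 kcal/mol at ωB97M-V/def2-TZVP, a move by -2.4 kcal/mol. In its class, 223 steps computed alike, the same change comes to -1.2 kcal/mol in the median and to between -2.5 kcal/mol and 0.0 kcal/mol in eight of ten: this step lies inside that span. The class moves by -1.2 kcal/mol in the median, by less than its allowance; on a single step the median may help or not; for a next step of this class computed alike, add the class's median to its barrier at M06-2X/def2-TZVP and allow 1.3 kcal/mol either way for the barrier at ωB97M-V/def2-TZVP: it held in eight of ten or more of these steps. If nothing is added, this step's barrier at M06-2X/def2-TZVP is 2.4 kcal/mol off the one at ωB97M-V/def2-TZVP; adding the median gives 68.2 kcal/mol and leaves 1.2 kcal/mol: within the allowance. This step is itself among the 223 steps counted.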